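`COc1ccc([C:4](=[CH2:1])[CH2:2][O:3][C:6](C)=[S:7])cc1`

The ring of atoms in which the bonds change has six members, S7, C6, O3, C2, C4 and C1, in the reaction `COc1ccc([C:4](=[CH2:1])[CH2:2][O:3][C:6](C)=[S:7])cc1>>COc1ccc([C:4]([CH2:1][S:7][C:6](C)=[O:3])=[CH2:2])cc1`, and at its saddle point these six lie in a chair. The reactant is an open-chain molecule with a double bond at each end of this row of atoms: S7 is double-bonded to C6, and C1 is double-bonded to C4. C6 carries a methyl group and a single bond to O3, and O3 is joined to the methylene carbon C2. C2 is joined to C4, the middle carbon of the three-carbon allyl part, and C1 is the bare methylene end of that part. C4 also bears a benzene ring, and a methoxy group sits on the ring carbon opposite the one attached to C4. The sulfur S7 bonds to the far end of the allyl part: S7-C1 forms, a new carbon-sulfur bond. In the same step O3-C2 breaks, and the oxygen parts from the allyl part. C6-O3 rises to a double bond and S7-C6 drops to a single bond. On the carbon side, C2-C4 rises to a double bond and C4-C1 drops to a single bond. The product has its sulfur between C6 and C1, and C2 is the new bare methylene end.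

For this reaction's class there is a card (a summary in numbers, counted over reactions of one class), made from 34 reactions that we computed ourselves; as drawn, each is a [3,3] rearrangement of an O-allylic thiono compound to the S-allylic thiolo compound, drawn as one step; all of them start from an O-allyl thionoacetate with a group on the middle carbon of the allyl part; of each the card counts the path that passes through a chair-shaped saddle point. The setting: electronic energy, ωB97M-V/def2-TZVP//B3LYP-D3(BJ)/def2-SVP, the gas phase; a barrier is measured from the minimum at the reactant end of the path. The card's barriers have a median of 33.3 kcal/mol; eight of ten lie between 32.5 kcal/mol and 35.9 kcal/mol. As an estimate for a member left out, the median of the others has a mean absolute error of 1.5 kcal/mol; for 76% of the members it lies within two kcal/mol. For this reaction, left out of the count, the card says 33.4 kcal/mol. For this reaction the calculation gives a barrier of 32.8 kcal/mol. This reaction's barrier falls inside the span of eight of ten of the card's barriers. The estimate stands 0.6 kcal/mol too high, which is smaller than the 1.5 kcal/mol that the card errs by on the mean. At the saddle point, eight of ten of the card's reactions show S7-C1 at 2.55 Å to 2.63 Å; estimate 2.59 Å, calculation 2.59 Å; eight of ten of the card's reactions show O3-C2 at 1.88 Å to 1.91 Å; estimate 1.89 Å, calculation 1.90 Å.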